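A: On seeing `[H]/N=C(/N)[N:9]([OH:6])[CH3:5]`, the forecaster thought at once of a loss of dihydrogen from neighbouring groups. As drawn, the hydroxyl hydrogen H6 sits on O6 and the methyl hydrogen H5 on C5, and both O6 and C5 are bonded to N9.

B: And the products?

A: They are `[H]/N=C(/N)[N+:9]([O-:6])=[CH2:5]` and `[H][H]`. H6-H5 forms, while C5-H5 breaks and O6-H6 breaks. The reacting atoms make a ring of five atoms at the transition state.

B: How did the forecaster argue toward a barrier?

A: The forecaster reasoned that two strong bonds to hydrogen would have to stretch before the new bond between the hydrogens could pay anything back. It reasoned that the small ring would allow only poor overlap. It thought that polarity should help somewhat, with a protic H6 and a hydride-like H5. The forecaster argued that the lone pair on N9 would support positive charge growing on C5. It thought, though, that the amidine group would draw on that same lone pair and should weaken the support.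

B: What about the geometry?

A: The forecaster expected the dihydrogen unit to be largely made at the saddle point. It guessed that H6-H5 would be only moderately stretched compared with dihydrogen itself. It reasoned that a hydride-like hydrogen on carbon should leave C5-H5 well stretched. The forecaster concluded that the transition state would be late.

B: Whose numbers do we set against that?

A: One statement covers it.

The saddle point and the energies are the RGD1 data set's: electronic energies at B3LYP-D3/TZVP in the gas phase, each side as the set optimised it, each molecule on its own. The set assigned the saddle point to this reaction with a trained classifier and reports no path followed from it at a DFT level. Bond orders (Wiberg, IAO basis) and IAO charges are ours, at B3LYP-D3(BJ)/def2-SVP on the set's geometries.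

B: Take the new bond between the hydrogens to begin with.

A: The optimised saddle point has H6-H5 at 0.94 Å at the transition state. On that distance: the forecast of 0.95 Å for H6-H5 is 0.01 Å longer than the calculated value and counts as a hit.

B: Now the bond from carbon to hydrogen.

A: The same structure shows C5-H5 at 1.67 Å. The forecast of 1.55 Å for C5-H5 is 0.12 Å shorter than the calculated value and counts as a hit.

B: The third bond of the set?

A: The geometry places O6-H6 at 1.40 Å. In bond orders, the bond order of C5-H5 at the transition state, 0.36, and that of O6-H6, 0.37, are about the same. The new bond comes out with a bond order of 0.54 for H6-H5 at the transition state.

B: What of the two bonds around N9?

A: The analysis assigns a bond order of 1.35 for C5-N9 and a bond order of 1.16 for N9-O6.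

B: How far has each forming or breaking bond come?

A: In shares of the change: H6-H5 has made 54% of its change in bond order, and C5-H5 has made 62% of its change in bond order. For the bond to oxygen, O6-H6 has made 57% of its change in bond order. O6-H6 and H6-H5 are about equally far along at the transition state.

B: Is there an overall figure?

A: There are two. On average the three forming and breaking bonds stand at 58% of their change in bond order at the transition state. Beside it stands a synchronicity of 0.96 at the transition state.

B: Where does that put the saddle point between the two sides?

A: As to its position, the blind forecast that the transition state would be late does not hold: this is a central transition state.

B: Then the energies. What does the step cost overall?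

A: The calculation gives a reaction energy that comes to 34.9 kcal/mol.

B: And the way back?

A: The back reaction meets a reverse barrier above the separate products that comes to 23.6 kcal/mol.

B: How high is the forward climb?

A: The forward direction has a 58.5 kcal/mol barrier above the reactant. For this height, the blind forecast of 83.0 kcal/mol for the barrier lies 24.5 kcal/mol over the calculated value.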